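I begin with the drawing: `C[CH:5]=[N+:7]=[N-:8].CCO[C:6]1=[CH:9]CCC1>>CCO[C@@:6]12CCC[C@@H:9]1[C@H:5](C)[N:7]=[N:8]2`. C5 carries a methyl group and one hydrogen, and it is bonded to N7. N8 is the terminal nitrogen, bonded to N7. In the other molecule, C6 carries the ethoxy group and belongs to a ring of five carbons. C9 is its doubly bonded neighbour in that ring, and it carries one hydrogen.

Two bonds must form: C5-C9 and N8-C6. C9-C6 drops to a single bond, and C5-N7 drops to a single bond. The new ring holds five atoms: C5, C9, C6, N8 and N7. It shares C9-C6 with the carbon ring.

The step drawn here, read from left to right, is a 1,3-dipolar cycloaddition of a diazo compound to an alkene.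

Now I ask what the structures alone led a forecaster to think. The forecaster reasoned that a diazo compound acts as a nucleophilic dipole. It thought the ethoxy group would make the alkene electron-rich, and that the pairing would be mismatched. The forecaster expected a wider frontier orbital gap from this pairing. It judged that the substituted C6 and the methyl group on C5 would add to the barrier. For the whole step, the forecaster reasoned that two new sigma bonds would pay well for the two pi systems spent. It expected the lost conjugation of the oxygen lone pair to moderate that gain.

I need one convention before any number: unless the sentence names something else, read every energy as electronic energy at ωB97M-V/def2-TZVP on geometries from B3LYP-D3(BJ)/def2-SVP in the gas phase and every barrier as measured from the separated molecules. The calculation finds a barrier of 18.9 kcal/mol above the separated molecules, in electronic energy at ωB97M-V/def2-TZVP//B3LYP-D3(BJ)/def2-SVP in the gas phase. The blind forecast of 19.0 kcal/mol for the barrier in electronic energy above the separated molecules at ωB97M-V/def2-TZVP//B3LYP-D3(BJ)/def2-SVP in the gas phase was 0.1 kcal/mol too high, which counts as a hit.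

Now I change the kind of energy, one term at a time. Zero-point energy is the vibrational energy that a molecule keeps even at absolute zero. With that term included, I get a barrier of 20.2 kcal/mol above the separated molecules, in electronic energy with zero-point energy at ωB97M-V/def2-TZVP//B3LYP-D3(BJ)/def2-SVP in the gas phase. Enthalpy comes next, with a barrier of 19.5 kcal/mol above the separated molecules, in enthalpy at ωB97M-V/def2-TZVP//B3LYP-D3(BJ)/def2-SVP in the gas phase. For free energy, I write down a barrier of 33.4 kcal/mol above the separated molecules, in free energy (harmonic, 1 atm) at ωB97M-V/def2-TZVP//B3LYP-D3(BJ)/def2-SVP in the gas phase. Treating the low modes differently, I reach a barrier of 33.8 kcal/mol above the separated molecules, in free energy (low modes after Grimme, 1 atm) at ωB97M-V/def2-TZVP//B3LYP-D3(BJ)/def2-SVP in the gas phase. Changing the standard state, I get a barrier of 31.5 kcal/mol above the separated molecules, in free energy (harmonic, 1 M) at ωB97M-V/def2-TZVP//B3LYP-D3(BJ)/def2-SVP in the gas phase. With both changes in place, I land on a barrier of 31.9 kcal/mol above the separated molecules, in free energy (low modes after Grimme, 1 M) at ωB97M-V/def2-TZVP//B3LYP-D3(BJ)/def2-SVP in the gas phase.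

Next I keep the geometries and change the level. The barrier in electronic energy above the separated molecules in the gas phase, always with the saddle point and the minima on both sides as optimised at B3LYP-D3(BJ)/def2-SVP, comes to 14.6 kcal/mol at B3LYP-D3(BJ)/def2-SVP, 17.0 kcal/mol at M06-2X/6-31G(d), 14.8 kcal/mol at PBE0-D3(BJ)/def2-SVP, 20.8 kcal/mol at ωB97X-D/def2-TZVP and 18.9 kcal/mol at ωB97M-V/def2-TZVP. I take the shifts one by one. First, in electronic energy in the gas phase, the change from B3LYP-D3(BJ)/def2-SVP to M06-2X/6-31G(d)//B3LYP-D3(BJ)/def2-SVP raises the barrier, counted from the separated molecules, by 2.4 kcal/mol. Second, in electronic energy in the gas phase, the change from B3LYP-D3(BJ)/def2-SVP to PBE0-D3(BJ)/def2-SVP//B3LYP-D3(BJ)/def2-SVP moves the barrier, counted from the separated molecules, by 0.2 kcal/mol: the two values count as about the same. Third, in electronic energy in the gas phase, the change from B3LYP-D3(BJ)/def2-SVP to ωB97X-D/def2-TZVP//B3LYP-D3(BJ)/def2-SVP raises the barrier, counted from the separated molecules, by 6.2 kcal/mol.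

My last question is where the step leads. The path ends with a reaction energy that comes to -39.7 kcal/mol between the minima at the two ends of the path, in electronic energy at ωB97M-V/def2-TZVP//B3LYP-D3(BJ)/def2-SVP in the gas phase. The geometry's own level has a reaction energy that comes to -31.1 kcal/mol between the minima at the two ends of the path, in electronic energy at B3LYP-D3(BJ)/def2-SVP in the gas phase. The two sides show a reaction energy that comes to -40.6 kcal/mol between the separate, relaxed molecules of the two sides, in electronic energy at ωB97M-V/def2-TZVP//B3LYP-D3(BJ)/def2-SVP in the gas phase. The blind forecast of -30.0 kcal/mol for the reaction energy in electronic energy between the separate, relaxed molecules of the two sides at ωB97M-V/def2-TZVP//B3LYP-D3(BJ)/def2-SVP in the gas phase was 10.6 kcal/mol too high.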